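`CCOC(=O)[C:2]#[N+:8][O-:6].C[C:9](C)=[CH2:3]`

An ethyl ester group sits on C2 of `CCOC(=O)[C:2]#[N+:8][O-:6]`, joined to it through the carbonyl carbon, and C2 bears nothing else beyond its triple bond to N8. In `C[C:9](C)=[CH2:3]` two methyl groups sit on C9, and the other alkene carbon, C3, is a methylene end with two hydrogens. The product as drawn is `CCOC(=O)[C:2]1=[N:8][O:6][CH2:3][C:9]1(C)C`. As drawn, from left to right, this step is a 1,3-dipolar cycloaddition of a nitrile oxide to an alkene.

Which atoms of the nitrile oxide take part? All three atoms of the chain C2, N8, O6 do. N8 carries a formal positive charge and O6 a formal negative charge, and the two outer atoms of the chain are C2 and O6.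

Which atoms of the alkene take part? C9 and C3, the two ends of its double bond.

Which new bonds join the two molecules? Two bonds form: C2-C9 links the carbon with the ester group to the carbon with the two methyl groups, and O6-C3 links the oxygen to the methylene end. At the saddle point C2, N8, O6, C3 and C9 form a ring of five atoms.

What becomes of the bonds already there? C2-N8 drops to a double bond, and C9-C3 drops to a single bond.

What is new in the product? It holds a ring of five atoms, closed by the two new bonds. The formal charges on N8 and O6 are gone. C9 now has four carbon neighbours, and C3 bears an oxygen.

On geometries from B3LYP-D3(BJ)/def2-SVP throughout: electronic energies in the gas phase, with barriers from the separated molecules. From B3LYP-D3(BJ)/def2-SVP to B3LYP-D3(BJ)/def2-TZVP this step's barrier goes from 9.7 kcal/mol to 13.0 kcal/mol: by +3.3 kcal/mol. For that change the class's median is +2.9 kcal/mol over 1,453 steps computed alike; eight of ten lie between +2.1 kcal/mol and +4.0 kcal/mol; this step lies inside that span. The barrier at B3LYP-D3(BJ)/def2-SVP with the class's median added came within 1.1 kcal/mol of the barrier at B3LYP-D3(BJ)/def2-TZVP in eight of ten or more of these steps: allow for as much on a next step of the class. For this step the sum is 12.6 kcal/mol and the barrier at B3LYP-D3(BJ)/def2-TZVP 13.0 kcal/mol: 0.4 kcal/mol apart, within the allowance.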